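Which orientation of the addition of `C[C:9](C)=[S+:1][O-:8]` to `[CH:5]#[C:3]COC` has the lower barrier, and what distinguishes its transition state from that of the other orientation?

The bonds change in a ring of five atoms: C9, S1 and O8 of `C[C:9](C)=[S+:1][O-:8]`, and C3 and C5 of `COC[C:3]#[CH:5]`. C9 bears two methyl groups and is drawn double-bonded to S1, which carries the positive formal charge. S1 is joined to O8, which carries the negative formal charge. C3 bears the methoxymethyl group, C5 bears hydrogen, and a triple bond joins the two. C9 and O8 are the ends of the three-atom unit, C3 and C5 the ends of the triple bond, and each end of the one must bond to an end of the other. There are two ways to pair them.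

The substituted carbon at oxygen path is drawn as `C[C:9](C)=[S+:1][O-:8].COC[C:3]#[CH:5]>>COC[C:3]1=[CH:5][C:9](C)(C)[S:1][O:8]1`. Here C9-C5 forms and O8-C3 forms. Read around the ring of `COC[C:3]1=[CH:5][C:9](C)(C)[S:1][O:8]1`, the atoms run O8, S1, C9, C5, C3 and back to O8, with the methoxymethyl group on the ring carbon next to oxygen.

The substituted carbon at carbon path is drawn as `C[C:9](C)=[S+:1][O-:8].COC[C:3]#[CH:5]>>COC[C:3]1=[CH:5][O:8][S:1][C:9]1(C)C`. Here C9-C3 forms and O8-C5 forms. Read around the ring of `COC[C:3]1=[CH:5][O:8][S:1][C:9]1(C)C`, the atoms run C9, S1, O8, C5, C3 and back to C9, with the methoxymethyl group on the ring carbon next to C9.

Both orientations share a good deal. Two bonds form on each. C9-S1, drawn double in the reactant, drops to a single bond, and C3-C5, drawn triple in the reactant, stands as a double bond in the ring. C9 becomes a saturated carbon that keeps its two methyl groups, and the formal charges on S1 and O8 are gone from both products.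

Three questions are open. How long are the new bonds at each transition state? How high is each barrier from the shared starting point? What distinguishes the two transition states?

Take the lengths in turn. The optimised structure has 2.15 Å for C9-C5 and 2.23 Å for O8-C3 at the transition state of the substituted carbon at oxygen path. For the rival orientation, the optimised structure shows 2.31 Å for C9-C3 and 2.05 Å for O8-C5 at the transition state of the substituted carbon at carbon path.

How far have the bonds come? A word on the quantities used from here on: charges are IAO charges and bond orders are Wiberg bond orders in the IAO basis, at B3LYP-D3(BJ)/def2-SVP. Along the path, the transition state is early in both paths. As for the balance of the two new bonds, C9-C3 and O8-C5 are about equally far along at the transition state of the substituted carbon at carbon path.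

Now the heights. The level is ωB97M-V/def2-TZVP//B3LYP-D3(BJ)/def2-SVP in the gas phase, the energies are given in electronic energy and a barrier is counted from the separated molecules, unless something else is named. Set side by side, going from the substituted carbon at oxygen path to the substituted carbon at carbon path raises the barrier in electronic energy above the separated molecules at ωB97M-V/def2-TZVP//B3LYP-D3(BJ)/def2-SVP in the gas phase by 2.5 kcal/mol, from 21.7 kcal/mol to 24.2 kcal/mol. The substituted carbon at oxygen path is favoured over the substituted carbon at carbon path, of the paths computed. A second pair of barriers stands beside these: the barrier in electronic energy above the separated molecules at B3LYP-D3(BJ)/def2-SVP in the gas phase on the substituted carbon at oxygen path, 12.0 kcal/mol, is lower than that on the substituted carbon at carbon path, 14.2 kcal/mol. For the two products, the reaction energy in electronic energy between the separate, relaxed molecules of the two sides at ωB97M-V/def2-TZVP//B3LYP-D3(BJ)/def2-SVP in the gas phase on the substituted carbon at oxygen path, -49.8 kcal/mol, and that on the substituted carbon at carbon path, -49.2 kcal/mol, are about the same.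

What distinguishes the two transition states? Begin at the carbon of the three-atom unit: the charge on C9 at the transition state of the substituted carbon at oxygen path, -0.08 e, and that at the transition state of the substituted carbon at carbon path, -0.10 e, are about the same. At the carbons of the triple bond, the optimised structure has C5 with a charge of -0.26 e at the transition state of the substituted carbon at oxygen path and C3 with a charge of 0.03 e. The rival orientation carries C3 with a charge of -0.12 e at the transition state of the substituted carbon at carbon path and C5 with a charge of -0.13 e. At the oxygen end, the charge on O8 at the transition state of the substituted carbon at carbon path, -0.68 e, is more positive than that at the transition state of the substituted carbon at oxygen path, -0.73 e.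

Does the barrier go along with the charge on O8 at the transition state?

In this pair the lower barrier in electronic energy above the separated molecules at ωB97M-V/def2-TZVP//B3LYP-D3(BJ)/def2-SVP in the gas phase goes with the more negative charge on O8 at the transition state.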